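Read from the drawing, `CC[CH:4]=[N+:2]=[N-:1].O=C(C(F)(F)F)[C:9]1=[CH:8]CCC1>>CC[C@@H:4]1[N:2]=[N:1][C@:9]2(C(=O)C(F)(F)F)CCC[C@H:8]12` puts an ethyl group and one hydrogen on C4, which is joined to N2 and through it to the terminal N1. On the other partner, C9 carries the trifluoroacetyl group and is doubly bonded to C8, which bears one hydrogen, and both atoms belong to a ring of five carbons. Two bonds form, C4-C8 and N1-C9, while C8-C9 drops to a single bond and so does C4-N2. The step drawn here, read from left to right, is a 1,3-dipolar cycloaddition of a diazo compound to an alkene.

The forecaster reasoned that the trifluoroacetyl group would lower the alkene's empty orbital and make it a good partner for the diazo compound. The forecaster reasoned that a quaternary centre at C9, the trisubstituted alkene and the ethyl group on C4 would work against this. The forecaster argued that trading a carbon-carbon pi bond and the diazo unit's bonding for two new bonds should release energy. Lost conjugation at the carbonyl and the new quaternary carbon should temper that release slightly.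

For what follows, unless something else is named, an energy here is an electronic energy at ωB97M-V/def2-TZVP on geometries from B3LYP-D3(BJ)/def2-SVP in the gas phase and a barrier is counted from the separated molecules. On that footing the calculation arrives at a 6.2 kcal/mol barrier above the separated molecules, in electronic energy at ωB97M-V/def2-TZVP//B3LYP-D3(BJ)/def2-SVP in the gas phase. As to the height of the climb, the blind forecast of 13.0 kcal/mol for the barrier in electronic energy above the separated molecules at ωB97M-V/def2-TZVP//B3LYP-D3(BJ)/def2-SVP in the gas phase lies 6.8 kcal/mol over the calculated value.

This one saddle point carries several figures, and they can be taken as a ladder of energies. The first rung is a 7.9 kcal/mol barrier above the separated molecules, in electronic energy with zero-point energy at ωB97M-V/def2-TZVP//B3LYP-D3(BJ)/def2-SVP in the gas phase. The second rung is a 7.2 kcal/mol barrier above the separated molecules, in enthalpy at ωB97M-V/def2-TZVP//B3LYP-D3(BJ)/def2-SVP in the gas phase. The third rung is a 21.9 kcal/mol barrier above the separated molecules, in free energy (harmonic, 1 atm) at ωB97M-V/def2-TZVP//B3LYP-D3(BJ)/def2-SVP in the gas phase. The treatment of low modes after Grimme gives each vibration an entropy between that of a harmonic oscillator and that of a free rotor, closer to the rotor the softer the vibration, while zero-point energy and enthalpy stay harmonic. With that treatment the calculation has a 22.1 kcal/mol barrier above the separated molecules, in free energy (low modes after Grimme, 1 atm) at ωB97M-V/def2-TZVP//B3LYP-D3(BJ)/def2-SVP in the gas phase. A change of standard state yields a 20.0 kcal/mol barrier above the separated molecules, in free energy (harmonic, 1 M) at ωB97M-V/def2-TZVP//B3LYP-D3(BJ)/def2-SVP in the gas phase. Applying both the low-mode treatment and that standard state yields a 20.2 kcal/mol barrier above the separated molecules, in free energy (low modes after Grimme, 1 M) at ωB97M-V/def2-TZVP//B3LYP-D3(BJ)/def2-SVP in the gas phase.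

Up to this point every count began at the same zero. The other start is the minimum at the reactant end of the path, and from it the calculation has a 10.4 kcal/mol barrier above the complex of the two partners, in electronic energy at ωB97M-V/def2-TZVP//B3LYP-D3(BJ)/def2-SVP in the gas phase. From that same start the calculation also has a 14.2 kcal/mol barrier above the complex of the two partners, in free energy (harmonic, 1 M) at ωB97M-V/def2-TZVP//B3LYP-D3(BJ)/def2-SVP in the gas phase.

The step leads on to the bicyclic product. It delivers a reaction energy of -32.7 kcal/mol between the minima at the two ends of the path, in electronic energy at ωB97M-V/def2-TZVP//B3LYP-D3(BJ)/def2-SVP in the gas phase. The calculation also shows a reaction energy of -24.5 kcal/mol between the minima at the two ends of the path, in electronic energy at B3LYP-D3(BJ)/def2-SVP in the gas phase. Beside these stands a reaction energy of -37.3 kcal/mol between the separate, relaxed molecules of the two sides, in electronic energy at ωB97M-V/def2-TZVP//B3LYP-D3(BJ)/def2-SVP in the gas phase. The blind forecast of -36.0 kcal/mol for the reaction energy in electronic energy between the separate, relaxed molecules of the two sides at ωB97M-V/def2-TZVP//B3LYP-D3(BJ)/def2-SVP in the gas phase lies 1.3 kcal/mol over the calculated value and counts as a hit.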